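Let us put the bonds on the board, starting from `COC(OC)[C:5]#[N+:3][CH-:2][C:6](C(F)(F)F)=[CH2:1]>>COC(OC)[C:5]1=[N:3][CH:2]=[C:6](C(F)(F)F)[CH2:1]1`. One new bond closes, C1-C5, and no bond breaks. C6-C1 drops to a single bond, C2-C6 rises to a double bond, and C5-N3 goes from triple as drawn to double as drawn. On the left we have a formal plus on N3 and a formal minus on C2; on the right both formal charges are gone. The trifluoromethyl group stands on C6 and the dimethoxymethyl group stands on C5. The methylene end, C1, is the carbon that reaches C5. The product carries a five-membered ring. The step drawn here, read from left to right, is a 1,5-electrocyclisation of a C-vinyl nitrile ylide.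

What we want to pin down today is the word barrier itself. How high is the saddle point above the reactant? Does that height move when we change the kind of energy we quote? Does it move when we keep the geometries and change the method? And where does the step end? Let us take these in that order.

The level is ωB97M-V/def2-TZVP//B3LYP-D3(BJ)/def2-SVP in the gas phase, the energies are given in electronic energy and a barrier is counted from the reactant at its lowest located minimum, unless something else is named. The calculation gives a barrier of 11.3 kcal/mol at ωB97M-V/def2-TZVP//B3LYP-D3(BJ)/def2-SVP in the gas phase, in electronic energy, above the reactant at its lowest located minimum. That bare electronic number is our starting point, and we walk up the ladder of energies from it. The next rung holds a barrier of 11.0 kcal/mol at ωB97M-V/def2-TZVP//B3LYP-D3(BJ)/def2-SVP in the gas phase, in electronic energy with zero-point energy, above the reactant at its lowest located minimum. Then comes a barrier of 10.4 kcal/mol at ωB97M-V/def2-TZVP//B3LYP-D3(BJ)/def2-SVP in the gas phase, in enthalpy, above the reactant at its lowest located minimum. We write beside it a barrier of 11.4 kcal/mol at ωB97M-V/def2-TZVP//B3LYP-D3(BJ)/def2-SVP in the gas phase, in free energy (harmonic, 1 atm), above the reactant at its lowest located minimum. Its neighbour on the board is a barrier of 11.4 kcal/mol at ωB97M-V/def2-TZVP//B3LYP-D3(BJ)/def2-SVP in the gas phase, in free energy (harmonic, 1 M), above the reactant at its lowest located minimum.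

One more treatment needs a word from us. Low modes after Grimme means that each vibration's entropy lies between that of a harmonic oscillator and that of a free rotor, the softer the vibration the closer to the rotor, while zero-point energy and enthalpy stay harmonic. That treatment leaves us with a barrier of 11.3 kcal/mol at ωB97M-V/def2-TZVP//B3LYP-D3(BJ)/def2-SVP in the gas phase, in free energy (low modes after Grimme, 1 atm), above the reactant at its lowest located minimum. Its partner on the board is a barrier of 11.3 kcal/mol at ωB97M-V/def2-TZVP//B3LYP-D3(BJ)/def2-SVP in the gas phase, in free energy (low modes after Grimme, 1 M), above the reactant at its lowest located minimum.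

Now we hold the geometries still and change the method. On the geometries optimised at B3LYP-D3(BJ)/def2-SVP, the saddle point's and those of the minima on both sides, the barrier in electronic energy above the reactant at its lowest located minimum in the gas phase comes to 13.1 kcal/mol at B3LYP-D3(BJ)/def2-SVP, 13.6 kcal/mol at B3LYP/6-31G(d), 13.2 kcal/mol at M06-2X/6-31G(d), 12.4 kcal/mol at PBE0-D3(BJ)/def2-SVP and 11.3 kcal/mol at ωB97M-V/def2-TZVP. Line by line, going from B3LYP-D3(BJ)/def2-SVP to B3LYP/6-31G(d)//B3LYP-D3(BJ)/def2-SVP, in electronic energy in the gas phase, moves the barrier, counted from the reactant at its lowest located minimum, by 0.5 kcal/mol: the two values count as about the same. Down the board, going from B3LYP-D3(BJ)/def2-SVP to M06-2X/6-31G(d)//B3LYP-D3(BJ)/def2-SVP, in electronic energy in the gas phase, moves the barrier, counted from the reactant at its lowest located minimum, by 0.1 kcal/mol: the two values count as about the same. One line on, going from B3LYP-D3(BJ)/def2-SVP to PBE0-D3(BJ)/def2-SVP//B3LYP-D3(BJ)/def2-SVP, in electronic energy in the gas phase, moves the barrier, counted from the reactant at its lowest located minimum, by 0.7 kcal/mol: the two values count as about the same.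

That leaves the end of the step. The ring closure comes with a -50.5 kcal/mol reaction energy at ωB97M-V/def2-TZVP//B3LYP-D3(BJ)/def2-SVP in the gas phase, in electronic energy, between the minima at the two ends of the path. The step also carries a -42.0 kcal/mol reaction energy at B3LYP-D3(BJ)/def2-SVP in the gas phase, in electronic energy, between the minima at the two ends of the path.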